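Start with what you can read off the drawing: `CC/[CH:4]=[N+:8](/C)[O-:7].COC[CH:3]=[CH2:1]>>CC[C@H:4]1[N:8](C)[O:7][CH2:1][C@H:3]1COC`. On the left stands the nitrone, with an ethyl group on C4 and a methyl group on N8. Beside it stands the alkene, whose internal carbon C3 carries the methoxymethyl group and whose terminal carbon is C1. Which bonds must form? C4-C3 forms and O7-C1 forms, and a ring of five atoms closes. Now change one group: the propyl member takes `[CH2:1]=[CH:3]CCC` as its alkene, with a propyl group on C3. The change sits directly on C3, an atom that gains a bond. Both chains begin with a methylene on C3, and the next atom is an ether oxygen in one and a methylene in the other.

What would you expect from the structures alone? The forecaster reasoned that the two chains would have the same size and shape at their first two atoms. It argued that any difference would have to come from electronics. The ether oxygen should pull electron density through the bonds, and that pull should tighten the alkene's interaction with the filled orbital of the nitrone. That oxygen might also gain an electrostatic stabilization near the nitrone, which a propyl chain could not offer. The forecaster concluded that the methoxymethyl member would have the lower barrier and expected a gap of a certain size.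

Unless the sentence names something else, read every energy as electronic energy at ωB97M-V/def2-TZVP on geometries from B3LYP-D3(BJ)/def2-SVP in the gas phase and every barrier as measured from the separated molecules. Each member's transition state is the exo one; the endo paths are not compared here. The blind forecast that the methoxymethyl member would have the lower barrier holds: the barrier in electronic energy above the separated molecules at ωB97M-V/def2-TZVP//B3LYP-D3(BJ)/def2-SVP in the gas phase for the propyl member, 17.2 kcal/mol, is higher than that for the methoxymethyl member, 15.9 kcal/mol. On the size of the gap, the blind forecast of 1.2 kcal/mol for the gap by which the methoxymethyl member would lie below the other, both barriers taken in electronic energy above the separated molecules at ωB97M-V/def2-TZVP//B3LYP-D3(BJ)/def2-SVP in the gas phase, came out 0.1 kcal/mol too small, which counts as a hit. Going from the methoxymethyl group to the propyl group on C3, the barrier in electronic energy above the separated molecules at ωB97M-V/def2-TZVP//B3LYP-D3(BJ)/def2-SVP in the gas phase of the propyl member lies 1.3 kcal/mol above that of the methoxymethyl member.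

What do the two transition states look like? Bond orders are Wiberg bond orders in the IAO basis and charges are IAO charges, at B3LYP-D3(BJ)/def2-SVP. The transition state is early in both members. How far has C4-C3 come at the atom carrying the group, and how far has O7-C1 come at the other end of the alkene? The two members are about the same in the share of its change in bond order that C4-C3 has made, the share of its change in bond order that O7-C1 has made, the charge on C4, the charge on O7 and the charge on C1, all at the transition state. Now look at C3 itself, the atom that carries the changed group: the charge on C3 at the transition state of the propyl member, -0.17 e, is more positive than that at the transition state of the methoxymethyl member, -0.20 e.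

Where does each path end? The reaction energy in electronic energy between the separate, relaxed molecules of the two sides at ωB97M-V/def2-TZVP//B3LYP-D3(BJ)/def2-SVP in the gas phase for the propyl member, -30.4 kcal/mol, is higher than that for the methoxymethyl member, -32.1 kcal/mol. Finally, set the barriers once more side by side: the barrier in electronic energy above the separated molecules at B3LYP-D3(BJ)/def2-SVP in the gas phase for the methoxymethyl member, 10.6 kcal/mol, is lower than that for the propyl member, 12.1 kcal/mol.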